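`COC(=O)O[CH:2]=[CH2:3].C1CC1[C:8](=[O:6])[O:1][OH:9]`

Look at the drawn structures and start with the double bond between C2 and C3. C2 carries one hydrogen and the oxygen of a methyl carbonate group, while C3 is a methylene end. Now turn to the other molecule. O9 carries H9 and is bonded to O1. O1 is bonded to C8, and C8 holds the doubly bonded O6 and a three-membered carbon ring.

What happens to these atoms? Here is the step as drawn: `COC(=O)O[CH:2]=[CH2:3].C1CC1[C:8](=[O:6])[O:1][OH:9]>>COC(=O)O[C@@H:2]1[CH2:3][O:9]1.C1CC1[C:8]([OH:6])=[O:1]`.

As drawn, from left to right, this step is an epoxidation of an alkene by a peracid (the Prilezhaev reaction).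

Read the changes off the two sides. O9 parts from O1 and ends up bonded to both C2 and C3, so a three-membered ring closes in the product. C3-O9 and C2-O9 form, and O9-O1 breaks. O9-H9 breaks too, and H9-O6 forms. On the acid side, O1-C8 rises to a double bond and C8-O6 drops to a single bond, while C3-C2 drops to a single bond on the other side.

The saddle point and the minima on both sides of it were optimised at B3LYP-D3(BJ)/def2-SVP in the gas phase. Every other level here is a single point on those structures. So what is open? What does each change of level do to the barrier? How high is the barrier at each level? And what is the reaction energy at each one?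

The level here is B3LYP-D3(BJ)/def2-SVP in the gas phase and the kind of energy electronic energy, save where another is named; a barrier is measured from the separated molecules.

Begin inside the geometry's own level: at B3LYP-D3(BJ)/def2-SVP, in electronic energy, the D3(BJ) dispersion term lowers the barrier, counted from the separated molecules, by 6.1 kcal/mol. Now change the basis set alone: set against B3LYP-D3(BJ)/def2-SVP, B3LYP-D3(BJ)/def2-TZVP//B3LYP-D3(BJ)/def2-SVP raises the barrier, counted from the separated molecules, by 3.2 kcal/mol, both in electronic energy in the gas phase. Next come two levels that share a functional and differ in basis set. For the first of them, set against B3LYP-D3(BJ)/def2-SVP, M06-2X/6-311+G(d,p)//B3LYP-D3(BJ)/def2-SVP raises the barrier, counted from the separated molecules, by 14.5 kcal/mol, both in electronic energy in the gas phase. For the second, set against B3LYP-D3(BJ)/def2-SVP, M06-2X/6-31G(d)//B3LYP-D3(BJ)/def2-SVP raises the barrier, counted from the separated molecules, by 13.8 kcal/mol, both in electronic energy in the gas phase. The remaining level closes the round: set against B3LYP-D3(BJ)/def2-SVP, ωB97X-D/def2-SVP//B3LYP-D3(BJ)/def2-SVP raises the barrier, counted from the separated molecules, by 10.9 kcal/mol, both in electronic energy in the gas phase.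

So how high is each barrier? Take the levels in the same order, with the geometry's own level at the head: keeping the structures of the saddle point and of the minima on both sides as B3LYP-D3(BJ)/def2-SVP gave them, the barrier in electronic energy above the separated molecules in the gas phase is 14.7 kcal/mol at B3LYP-D3(BJ)/def2-SVP, 20.8 kcal/mol at B3LYP/def2-SVP, 17.9 kcal/mol at B3LYP-D3(BJ)/def2-TZVP, 29.2 kcal/mol at M06-2X/6-311+G(d,p), 28.5 kcal/mol at M06-2X/6-31G(d) and 25.6 kcal/mol at ωB97X-D/def2-SVP.

Now the two sides of the step. What separates the relaxed molecules on the left from those on the right?

The calculation has a reaction energy between the separate, relaxed molecules of the two sides, in electronic energy at B3LYP-D3(BJ)/def2-SVP in the gas phase that comes to -48.1 kcal/mol. Beside it stands a reaction energy between the separate, relaxed molecules of the two sides, in electronic energy at B3LYP/def2-SVP//B3LYP-D3(BJ)/def2-SVP in the gas phase that comes to -48.3 kcal/mol. Then comes a reaction energy between the separate, relaxed molecules of the two sides, in electronic energy at B3LYP-D3(BJ)/def2-TZVP//B3LYP-D3(BJ)/def2-SVP in the gas phase that comes to -45.8 kcal/mol. The pair that shares a functional brings a reaction energy between the separate, relaxed molecules of the two sides, in electronic energy at M06-2X/6-311+G(d,p)//B3LYP-D3(BJ)/def2-SVP in the gas phase that comes to -55.1 kcal/mol, and also a reaction energy between the separate, relaxed molecules of the two sides, in electronic energy at M06-2X/6-31G(d)//B3LYP-D3(BJ)/def2-SVP in the gas phase that comes to -54.0 kcal/mol. Closing the round is a reaction energy between the separate, relaxed molecules of the two sides, in electronic energy at ωB97X-D/def2-SVP//B3LYP-D3(BJ)/def2-SVP in the gas phase that comes to -54.1 kcal/mol.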